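The forecaster could see the drawn structures, the list of the bonds that change, and the level and medium of the calculation. It could see no energy and no length. The reaction as drawn is `C[C@](Oc1ccccc1)([N@@H+:9]1CCC[C@@H]1CS(=O)(=O)/C=C/c1ccc(O)c(O)c1)[O-:8].c1ccc[c:3]([nH:2]1)=[O:4]>>[N:9]1([C@](Oc2ccccc2)([OH:8])C)CCC[C@@H]1CS(=O)(/C=C/c1cc(c(O)cc1)O)=O.[OH:4][c:3]1cccc[n:2]1`.

What do the structures show? The left side holds the substrate and the pyridone. In the substrate one carbon bears a methyl group, a phenoxy group, O8 with a formal minus charge and the ring nitrogen N9 with a formal plus charge. N9 carries H9 and belongs to a five-membered ring. The pyridone carries H2 on N2, and C3 holds O4 as a carbonyl oxygen. On the right side O8 carries the former H2, and O4 carries the former H9 on a pyridine ring whose N2 bears no hydrogen. Two bonds form, O8-H2 and H9-O4, and two break, N9-H9 and N2-H2.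

The step is a proton relay by way of 2-pyridone that turns a zwitterionic tetrahedral adduct into the neutral form.

How high should the barrier be? The forecaster reasoned that a charge-separated adduct would lie very high in energy in the gas phase, because nothing would screen the alkoxide or the ammonium. It reasoned that neutralising the adduct should be strongly downhill even with the hydroxy tautomer to pay for, mistaking that tautomer for the less favoured one, though in the gas phase it is slightly more stable than the pyridone. Only light atoms should move much in this step. The forecaster expected both points to keep the barrier down. It also expected zero-point loss in the stretching hydrogen modes to lower the barrier further.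

What should the transition state look like? The forecaster reasoned that the alkoxide oxygen O8 was the strongest base present and that the hydrogen of the pyridone was fairly acidic. H2 should therefore run toward O8 and leave negative charge on the ring. That charge should then pull H9 from N9. The forecaster expected N2-H2 to be clearly stretched at the transition state. H9 should sit closer to N9 than to O4, and it should be drawn toward O4 all the same.

What does the calculation say on the energy? Energies and coordinates rest on OrbMol v2 (a neural network potential). Energies are gas-phase free energy (Grimme's treatment of low modes, 1 atm and 298 K), measured from the minimum on the reactant side; in that minimum the molecules lie together as one complex. The step as a whole comes with a reaction energy of -1.4 kcal/mol between the minima at either end, with the products still together as one complex. At this level, and between these complexes, the step is less downhill than the forecaster expected. Next comes a barrier that comes to 1.2 kcal/mol. The blind guess of 2.5 kcal/mol for the barrier was 1.3 kcal/mol too high. One conformer and arrangement of the partners was followed, and a lower one may exist.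

What do the bonds look like at the transition state? GFN2-xTB gave the bond orders, of Wiberg's kind. Around H2 the calculation returns O8-H2 with a bond order of 0.50 at the transition state and N2-H2 with a bond order of 0.36. Around H9 the same structure has N9-H9 with a bond order of 0.70 and H9-O4 with a bond order of 0.20. On the pyridone it shows O4-C3 with a bond order of 1.38.

And the lengths? The reactant has N2-H2 of length 1.05 Å at the reactant end and N9-H9 at 1.04 Å at the start of the path. The product has O8-H2 of length 0.99 Å at the path's end and H9-O4 at 1.00 Å at the path's product end. Around H9, the optimised transition state has N9-H9 of length 1.10 Å in the transition state and H9-O4 at 1.48 Å at the saddle. The forecast of 1.45 Å for H9-O4 was 0.03 Å too short. Around H2, it has O8-H2 measuring 1.16 Å at the saddle point and N2-H2 at 1.34 Å at the saddle point. The forecast of 1.30 Å for N2-H2 lay 0.04 Å too short. The potential approximates ωB97M-V/def2-TZVPD. To agree with DFT on like steps, the energy of the saddle point was lowered by three tenths of a kcal/mol.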